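Tutor, what does the barrier of this step come to in two kinds of calculation, and what do I allow for on a next step like it?

Start with what sits on and beside the reacting atoms in the reaction as drawn: `[CH2:1]=[N+:9]=[N-:3].CC(=O)C1=CC(=O)[CH:2]=[CH:4]C1=O>>CC(=O)C1=CC(=O)[C@@H:2]2[CH2:1][N:9]=[N:3][C@@H:4]2C1=O`. As drawn, from left to right, this step is a 1,3-dipolar cycloaddition of a diazo compound to an alkene. The diazo compound, `[CH2:1]=[N+:9]=[N-:3]`, is diazomethane. Its carbon C1 bears two hydrogens and a double bond to N9. N9 carries the formal plus charge and stands between C1 and N3, and the terminal N3 carries the formal minus charge.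

The alkene, `CC(=O)C1=CC(=O)[CH:2]=[CH:4]C1=O`, is a quinone: a six-membered ring with two ring carbonyl groups and two carbon-carbon double bonds. The reacting double bond is C2-C4, and each of these two carbons bears one hydrogen. Each is also bonded to a ring carbonyl carbon, so C2 and C4 both stand right beside a carbonyl group. The acetyl group sits on the other ring double bond, at the ring carbon bonded to the carbonyl carbon beside C4.

Now the changes. Two bonds form: C1-C2 and N3-C4. The carbon end of the diazo group joins C2, and the terminal nitrogen joins C4. C1-N9 drops to a single bond, and C2-C4 drops to a single bond.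

The product, `CC(=O)C1=CC(=O)[C@@H:2]2[CH2:1][N:9]=[N:3][C@@H:4]2C1=O`, holds a new five-membered ring of C1, C2, C4, N3 and N9, fused to the six-membered ring at C2 and C4, with a nitrogen-nitrogen double bond and no formal charges. C1 is now a methylene group, and C2 and C4 each bear one hydrogen as stereocentres.

Both barriers are electronic energies in the gas phase, counted from the separated molecules, on geometries from B3LYP-D3(BJ)/def2-SVP. From B3LYP/def2-SVP to B3LYP-D3(BJ)/def2-SVP this step's barrier goes from 12.2 kcal/mol to 4.9 kcal/mol: by -7.3 kcal/mol. In its class, 633 steps computed alike, the same change comes to -8.4 kcal/mol in the median and to between -10.2 kcal/mol and -6.8 kcal/mol in eight of ten: this step lies inside that span. A next step of this class computed alike: its barrier at B3LYP/def2-SVP plus the class's median, give or take 1.8 kcal/mol, is what to expect at B3LYP-D3(BJ)/def2-SVP: it held in eight of ten or more of these steps. Tried on this step: 3.8 kcal/mol expected, 4.9 kcal/mol found at B3LYP-D3(BJ)/def2-SVP: off by 1.1 kcal/mol, inside the allowance.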